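Here is what the forecaster saw: `C[CH3:4].C=[C:5](N)[NH2:3]>>C=[C:5](N)[CH2:4]C.[NH3:3]`. Partner A is `C[CH3:4]`, which bears C4 and H4, and partner B is `C=[C:5](N)[NH2:3]`, which bears N3 and C5. The drawing fixes the bookkeeping: C4-C5 and H4-N3 form, and C4-H4 and C5-N3 break.

The forecaster thought of a four-centre exchange of two sigma bonds in one concerted step. The forecaster argued that such a swap would offer no orbital pathway for good overlap between the breaking and forming bonds. The forecaster judged the hydrogen on C4 to be unactivated, and it reasoned that breaking C4-H4 would be costly. The forecaster concluded that poor overlap and this cost would set the height of the barrier. The forecaster reasoned that one carbon-hydrogen and one carbon-nitrogen bond would be traded for one carbon-carbon and one nitrogen-hydrogen bond, so the exchange should be close to even in energy. A transition state in a central position should go with such an even exchange. The forecaster expected C4-C5 to stay long at the saddle point, and it expected H4 to sit roughly midway between carbon and nitrogen.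

Each of these claims needs its own number, and each number needs a stated footing. Barriers are counted from the separated molecules; unless something else is named they are given in electronic energy, in the gas phase, at ωB97M-V/def2-TZVP//B3LYP-D3(BJ)/def2-SVP.

What separates the two sides of the reaction? The calculation has a reaction energy in electronic energy between the separate, relaxed molecules of the two sides at ωB97M-V/def2-TZVP//B3LYP-D3(BJ)/def2-SVP in the gas phase that comes to -0.2 kcal/mol.

How high is the pass between them? On the geometries optimised at B3LYP-D3(BJ)/def2-SVP, the saddle point's and those of the minima on both sides, the barrier in electronic energy above the separated molecules in the gas phase comes to 87.0 kcal/mol at B3LYP-D3(BJ)/def2-SVP, 91.3 kcal/mol at M06-2X/def2-TZVP and 91.0 kcal/mol at ωB97M-V/def2-TZVP. The blind forecast of 88.0 kcal/mol for the barrier in electronic energy above the separated molecules at ωB97M-V/def2-TZVP//B3LYP-D3(BJ)/def2-SVP in the gas phase was 3.0 kcal/mol too low.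

What motion belongs to that pass? The saddle point carries a single imaginary frequency of 608i cm-1, and C4-H4 makes up 87% of the stretching of the four forming and breaking bonds in the imaginary mode.

Where does the energy of the climb go? The 86.6 kcal/mol of electronic energy to distort partner A, the 23.2 kcal/mol of electronic energy to distort partner B and the electronic interaction energy of -22.8 kcal/mol between them add up to the barrier of 87.0 kcal/mol in electronic energy above the separated molecules at B3LYP-D3(BJ)/def2-SVP in the gas phase. Has charge moved between the two molecules by then? That question needs a defined measure: the bond orders are of Wiberg's kind, in the IAO basis and the charges are IAO charges, at B3LYP-D3(BJ)/def2-SVP. Partner A has taken up 0.18 e of charge at the transition state, and partner B has given up 0.18 e of charge at the transition state.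

Now the geometry, one bond at a time, beginning with the new carbon-carbon contact. The optimised structure has C4-C5 at 2.32 Å at the transition state, against C4-C5 at 1.51 Å at the product end of the path. The blind forecast of 2.15 Å for C4-C5 at the transition state was 0.17 Å too short.

What about the new bond to nitrogen? The same structure has H4-N3 at 1.06 Å, against H4-N3 at 1.02 Å at the product end of the path. The blind forecast of 1.35 Å for H4-N3 at the transition state was 0.29 Å too long.

The two bonds that break still have to be inspected. The carbon-hydrogen bond goes from C4-H4 at 1.10 Å at the reactant end of the path to C4-H4 at 1.94 Å at the transition state. The carbon-nitrogen bond goes from C5-N3 at 1.40 Å at the reactant end of the path to C5-N3 at 1.52 Å at the transition state.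

Lengths of different bonds are hard to compare directly, so how far has each change come on a common scale? Taking the forming bonds, C4-C5 stands at 31% of its change in bond order, and H4-N3 stands at 78% of its change in bond order. Taking the breaking bonds, C4-H4 stands at 89% of its change in bond order, and C5-N3 stands at 24% of its change in bond order. One question remains: where does the saddle point stand overall? On average the four forming and breaking bonds stand at 56% of their change in bond order. The blind forecast that the transition state would be central holds: the saddle point is central.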